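Propyl member: `CCC[C-:4]([C:6](C)=[CH2:2])[N+:7](C)=[CH2:8]>>CCC[C:4]1=[C:6](C)[CH2:2][CH2:8][N:7]1C`

Pentafluorophenyl member: `C[C:6](=[CH2:2])[C-:4](c1c(F)c(F)c(F)c(F)c1F)[N+:7](C)=[CH2:8]>>C[C:6]1=[C:4](c2c(F)c(F)c(F)c(F)c2F)[N:7](C)[CH2:8][CH2:2]1`

Read from left to right, both reactions drawn here are of one class: each is a 1,5-electrocyclisation of a C-vinyl azomethine ylide.

The propyl member and the pentafluorophenyl member share one reacting chain of five atoms: C2, C6, C4, N7, C8. In both starting molecules C2 is a methylene end, double-bonded to C6, and C6 also carries a methyl group. C6 is joined to C4, which holds the formal negative charge. C4 is joined to N7, which holds the formal positive charge, carries a methyl group of its own and is double-bonded to C8, the second methylene end. Each molecule is neutral overall.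

The two ends of the chain join up: C8-C2 forms, and that is the one new bond. No bond breaks outright. C6-C2 drops to a single bond, N7-C8 drops to a single bond, and C4-C6 rises to a double bond. The formal charges on C4 and N7 are gone in the products.

The one change between the members is the group on C4: a straight propyl chain in the propyl member, a benzene ring with fluorine on all five free positions in the pentafluorophenyl member. This group sits directly on the middle atom of the chain. C4 gets no new neighbour, and it stands two bonds from each of C2 and C8, the atoms that join.

Each product is a neutral compound with a five-membered ring that holds one nitrogen and one carbon-carbon double bond. The varied group stays on C4, a carbon of that double bond and a neighbour of N7, and the methyl group stays on C6, the other carbon of the double bond.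

A gap is called only where it is larger than 1.0 kcal/mol; both levels use one set of geometries, optimised at B3LYP-D3(BJ)/def2-SVP; electronic energy and the gas phase apply to every barrier here; the two barriers have the same kind of zero: the reactant at its lowest located minimum.

The barriers at B3LYP-D3(BJ)/def2-SVP are 8.8 kcal/mol for the propyl member and 11.2 kcal/mol for the pentafluorophenyl member; the gap is 2.4 kcal/mol, and the lower barrier is the propyl member's.

At ωB97M-V/def2-TZVP the calculation gives 8.2 kcal/mol for the propyl member and 9.7 kcal/mol for the pentafluorophenyl member; the propyl member's is the lower by 1.5 kcal/mol.

Between B3LYP-D3(BJ)/def2-SVP and ωB97M-V/def2-TZVP the two barriers move by -0.6 kcal/mol (the propyl member) and -1.5 kcal/mol (the pentafluorophenyl member); the pentafluorophenyl member's barrier less the propyl member's makes a gap of +2.4 kcal/mol before the change and of +1.5 kcal/mol after, a move of 0.9 kcal/mol.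

For the 141 pairs counted in this class, which 99 reactions make up, a single barrier moves by a median of 0.8 kcal/mol, the gap of a pair by a median of 0.4 kcal/mol, signs left aside; eight of ten gaps stay within 1.1 kcal/mol; among the 72 pairs with a called gap at B3LYP-D3(BJ)/def2-SVP the order is the same at ωB97M-V/def2-TZVP for 59, the other way round for none and too close to call for 13; this pair is one of those counted.

Where a further pair of the class comes in, the gap at B3LYP-D3(BJ)/def2-SVP stands for the gap at ωB97M-V/def2-TZVP, give or take 1.1 kcal/mol in eight cases of ten; the barriers themselves move at least twice as far: 0.8 kcal/mol in the median against 0.4 kcal/mol; what is counted is what the change of level does to a pair's gap, not the error of either level.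

The gap of this pair moves by 0.9 kcal/mol, which lies within the 1.1 kcal/mol that covers eight cases of ten; the pair's order holds: the propyl member has the lower barrier at B3LYP-D3(BJ)/def2-SVP and at ωB97M-V/def2-TZVP.

How often such an estimate holds was counted on some computed cases of the class; for further cases it may hold less often.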